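Which bonds have to be made and broken in `[CH:7]#[N+:6][CH2-:3].CC(=O)OCC[C:9]#[CH:8]>>CC(=O)OCC[C:9]1=[CH:8][CH2:3][N:6]=[CH:7]1`? C7-C9 and C3-C8 are the two bonds to make, and as drawn no bond breaks.

The step drawn here, read from left to right, is a 1,3-dipolar cycloaddition of a nitrile ylide to an alkyne.

What does each molecule bring to those bonds? The ylide is a chain of three heavy atoms. C7 carries one hydrogen and a triple bond to N6, which bears the formal positive charge. N6 is also bonded to C3, a methylene carbon with the formal negative charge.

The alkyne has its triple bond between C9 and C8. C8 is the terminal carbon and carries one hydrogen. C9 carries a two-carbon chain that ends at the oxygen of an acetate ester.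

What is new in the product? The new bonds C7-C9 and C3-C8 close a five-membered ring that holds one nitrogen and has no formal charges. C9-C8 is now a double bond, and so is the former triple bond of the ylide. C9 bears the ester side chain in the ring, and C3 is a ring methylene between N6 and C8.

The geometries come from B3LYP-D3(BJ)/def2-SVP; the barriers, electronic energies in the gas phase, count from the separated molecules.

-0.7 kcal/mol: by so much this step's barrier moves from M06-2X/def2-TZVP, 9.8 kcal/mol, to ωB97M-V/def2-TZVP, 9.1 kcal/mol.

In its class, 143 steps computed alike, the same change comes to -0.4 kcal/mol in the median and to between -0.7 kcal/mol and 0.0 kcal/mol in eight of ten: this step lies at the lower edge of that span.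

Between M06-2X/def2-TZVP and ωB97M-V/def2-TZVP the class's median move is small, -0.4 kcal/mol: on a next step of this class computed alike it is the allowance that counts: 0.4 kcal/mol around the barrier at M06-2X/def2-TZVP with the median added, as in eight of ten or more of these steps.

For this step the sum of 9.8 kcal/mol and the median is 9.4 kcal/mol; the barrier at ωB97M-V/def2-TZVP is 9.1 kcal/mol, 0.3 kcal/mol away, within the allowance; without the median the distance is 0.7 kcal/mol.

None of the 143 steps counted is this step.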